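The bonds that have to be broken in `COC(=O)[C:1]1=[C:8](c2ccco2)[C@H:4]2CC[C@@H:5]1[C:2]2=[O:7]>>COC(=O)[C:1]1=[CH:5]CC[CH:4]=[C:8]1c1ccco1.[C-:2]#[O+:7]` are C4-C2 and C5-C2, the two links of the carbonyl carbon C2 to its ring neighbours. The step drawn here, read from left to right, is a cheletropic loss of carbon monoxide from a cyclic ketone to a diene.

The left side holds one molecule, `COC(=O)[C:1]1=[C:8](c2ccco2)[C@H:4]2CC[C@@H:5]1[C:2]2=[O:7]`. It is a bridged bicyclic ketone with seven ring carbons: two bridgehead carbons are joined by a bridge of two methylene groups, by a bridge of two alkene carbons, and by a one-atom bridge, the ketone carbonyl. C4 and C5 are the bridgeheads, and each bears one hydrogen. C4 is bonded to C8 and C5 to C1, and C8 and C1 share the double bond of the alkene bridge. C1 carries a methyl ester group, attached through the ester's carbonyl carbon. C8 carries a furan ring, attached through the furan carbon next to the ring oxygen. C2 bears O7 in a double bond.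

The right side holds two molecules. One is `COC(=O)[C:1]1=[CH:5]CC[CH:4]=[C:8]1c1ccco1`, a monocyclic diene whose ring has six carbons, two of them methylene groups. C4-C8 rises to a double bond, C1-C5 rises to a double bond, and C8-C1 drops to a single bond. The diene runs C5, C1, C8, C4, with C1 and C8 as its inner carbons and with C4 and C5 as its ends, each bearing one hydrogen. The other is carbon monoxide, `[C-:2]#[O+:7]`, made up of C2 and O7. C2-O7 is drawn as a triple bond here, with a formal negative charge on C2 and a formal positive charge on O7.

The two levels differ in how the energy is computed, not in the structures: the geometries are those of B3LYP-D3(BJ)/def2-SVP; all energies are electronic energies in the gas phase; each reaction energy is taken between the separate, relaxed molecules of the two sides. This step's reaction energy is 18.0 kcal/mol at B3LYP-D3(BJ)/def2-SVP and 11.5 kcal/mol at ωB97M-V/def2-TZVP; the shift is -6.5 kcal/mol. Over 454 counted steps of this class, the median shift is -4.6 kcal/mol, with eight of ten between -6.5 kcal/mol and -3.4 kcal/mol; this step, one of those counted, lies at the lower end of that span. On a further step of the class, the class's rule gives that step's reaction energy at ωB97M-V/def2-TZVP as the one at B3LYP-D3(BJ)/def2-SVP less 4.6 kcal/mol; 1.9 kcal/mol is the margin, that span's farthest reach from its median; what the margin covers is the shift's spread among the counted steps, not the error of either level. Applied to this step, the rule turns 18.0 kcal/mol into 13.4 kcal/mol (less 4.6 kcal/mol); the calculation at ωB97M-V/def2-TZVP has 11.5 kcal/mol, 1.9 kcal/mol away, inside the margin.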